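The forecaster had the structures to look at, the bonds that change, the level and the medium, and it had none of the calculation's numbers: no energy, no distance, no bond order. Written out, the step is `c1ccc(-[c:3]2[n:4][n:9][n:1](-c3ccoc3)[n:5]2)cc1>>c1ccc([C:3]#[N+:5][N-:1]c2ccoc2)cc1.[N:4]#[N:9]`. The step drawn here, read from left to right, is a loss of dinitrogen from a 2,5-disubstituted tetrazole to a nitrile imine.

The left side carries a five-membered ring of one carbon and four nitrogens. A phenyl group sits on C3, the ring carbon, and a furyl group sits on N1. The bonds C3-N4 and N1-N9 break. N4 and N9 leave as dinitrogen. C3, N5 and N1 remain as the chain of the nitrile imine, drawn with a triple bond between C3 and N5.

The forecaster reasoned that the step would have to pay for breaking two ring bonds before the strong triple bond of dinitrogen was complete. It expected the repayment to arrive only after the transition state. It judged that this debt would set the height of the barrier. On the geometry, the forecaster thought that the carbon-nitrogen bond would be the weaker of the two and would stretch the further. It reasoned that N1 would be pulled into conjugation with the furyl group and would be slow to let go of N9. The forecaster expected both bonds to stay short of complete separation at the transition state. The forecaster argued that the whole step would cost energy, since a ring would be traded for a dipole plus a diatomic. It concluded that the transition state should look like the products and should be late.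

Now to the calculation, and to the saddle point on the way from ring to fragments. The optimised structure there has a single imaginary frequency of 403i cm-1, and the path runs in one stage.

Take the carbon-nitrogen bond. The ring starts with C3-N4 at 1.36 Å at the reactant end of the path, and the saddle point has C3-N4 at 1.80 Å at the transition state. The forecast of 2.05 Å for C3-N4 came out 0.25 Å too long.

The nitrogen-nitrogen bond comes next. Here the calculation has N1-N9 at 1.33 Å at the reactant end of the path and N1-N9 at 2.21 Å at the transition state. Turning to this distance, the forecast of 1.85 Å for N1-N9 came out 0.36 Å too short.

A second measure of the same two bonds comes from their bond orders, and bond orders are Wiberg bond orders in the IAO basis and charges are IAO charges, at B3LYP-D3(BJ)/def2-SVP. The bond order of N1-N9 at the transition state, 0.29, is smaller than that of C3-N4, 0.52. Read as progress, C3-N4 has made 61% of its change in bond order at the transition state, and N1-N9 has made 77% of its change in bond order. On average the two breaking bonds stand at 69% of their change in bond order, with a synchronicity of 0.88 at the transition state. As for the motion across the saddle point, of the stretching of the two breaking bonds in the imaginary mode, C3-N4 makes up 86%. Along the path C3-N4 lags behind N1-N9. The bonds that stay in place belong here too: the structure has C3-N5 with a bond order of 1.85 at the transition state and N9-N4 with a bond order of 2.54. The blind forecast that the transition state would be late holds: the transition state is late.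

The atoms can be followed by their charges. The ring nitrogen with the furyl group shows a charge of 0.16 e on N1 at the reactant end of the path and a charge of -0.17 e on N1 at the transition state. The carbon with the phenyl group shows a charge of 0.18 e on C3 at the reactant end of the path and a charge of 0.12 e on C3 at the transition state. One atom of the departing pair has a charge of -0.10 e on N9 at the reactant end of the path and a charge of -0.03 e on N9 at the transition state. Its partner has a charge of -0.21 e on N4 at the reactant end of the path and a charge of -0.05 e on N4 at the transition state.

That leaves the energy. Unless something else is named, an energy here is an electronic energy with zero-point energy at ωB97M-V/def2-TZVP on geometries from B3LYP-D3(BJ)/def2-SVP in the gas phase, and a barrier is counted from the minimum at the reactant end of the path. For the whole step the calculation arrives at a reaction energy in electronic energy with zero-point energy between the minima at the two ends of the path at ωB97M-V/def2-TZVP//B3LYP-D3(BJ)/def2-SVP in the gas phase that comes to 17.3 kcal/mol. The saddle point stands at a barrier in electronic energy with zero-point energy above the minimum at the reactant end of the path at ωB97M-V/def2-TZVP//B3LYP-D3(BJ)/def2-SVP in the gas phase that comes to 43.8 kcal/mol. The blind forecast of 38.0 kcal/mol for the barrier in electronic energy with zero-point energy above the minimum at the reactant end of the path at ωB97M-V/def2-TZVP//B3LYP-D3(BJ)/def2-SVP in the gas phase came out 5.8 kcal/mol too low.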